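`O=[C:7]1[O:2][CH2:3][CH:4]=[CH:1][C@H:6]1C(F)(F)F>>O=[C:7]=[O:2].FC(F)(F)/[CH:6]=[CH:1]\[CH:4]=[CH2:3]`

`CC(C)(C)[C@H:6]1[CH:1]=[CH:4][CH2:3][O:2][C:7]1=O>>CC(C)(C)/[CH:6]=[CH:1]\[CH:4]=[CH2:3].O=[C:7]=[O:2]`

Taken from left to right as drawn, each of the two reactions is a retro-hetero-Diels-Alder loss of carbon dioxide from a 3,6-dihydro-2-pyranone to a diene.

One change separates the two structures: the group on C6 is a trifluoromethyl group in the trifluoromethyl member and a tert-butyl group in the tert-butyl member. Everything else in the drawing is shared, so one account covers both. Left-hand side: a single molecule, a six-membered ring of C7, O2, C3, C4, C1 and C6, with a carbonyl oxygen on C7 and a double bond between C4 and C1. Right-hand side: two molecules and no ring, namely carbon dioxide, built from C7, O2 and the carbonyl oxygen, and an open-chain diene running C6, C1, C4, C3. Two bonds break: C6-C7 and C3-O2. O2-C7 rises to a double bond. C6-C1 rises to a double bond, and C4-C3 rises to a double bond as well. C1-C4 drops to a single bond. Position of the changed group: directly on C6, an atom whose bonds change. On the left, C6 is the ring carbon that holds C7. On the right, C6 is a terminal carbon of the diene, and C3, a methylene end, is the other terminus. The atoms of the group itself are in none of the bonds that change.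

Lower means more negative or less positive, and a lower member is named only where the two differ by more than 1.0 kcal/mol; the four reaction energies are electronic energies, computed for the gas phase; right-hand side less left-hand side, taken between the separate, relaxed molecules of the two sides: that is either member's reaction energy; the structures of reactants and products were optimised once, at B3LYP-D3(BJ)/def2-SVP, and both levels use them.

For the reaction energy at B3LYP-D3(BJ)/def2-SVP the calculation returns 1.1 kcal/mol for the trifluoromethyl member and 4.5 kcal/mol for the tert-butyl member; the trifluoromethyl member's reaction energy is the lower of the two, by 3.4 kcal/mol.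

Taken at ωB97M-V/def2-TZVP, the reaction energy is 1.1 kcal/mol in the trifluoromethyl member's case and 4.3 kcal/mol in the tert-butyl member's: a difference of 3.2 kcal/mol, and the trifluoromethyl member lies lower.

The difference, the tert-butyl member's reaction energy less the trifluoromethyl member's, is what a formal exchange would cost or give: the tert-butyl member's reaction forwards together with the trifluoromethyl member's backwards.

The trifluoromethyl member's reaction energy shifts by 0.0 kcal/mol between B3LYP-D3(BJ)/def2-SVP and ωB97M-V/def2-TZVP; the tert-butyl member's shifts by -0.2 kcal/mol; the difference reads +3.4 kcal/mol at B3LYP-D3(BJ)/def2-SVP and +3.2 kcal/mol at ωB97M-V/def2-TZVP and so changes by 0.2 kcal/mol.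

For this class the count runs over 388 pairs, which draw on 307 reactions: the median sizes are 1.3 kcal/mol for the shift of a reaction energy and 0.4 kcal/mol for the change of a difference; in eight pairs out of ten the change stays at 1.3 kcal/mol or less; a lower member is named at B3LYP-D3(BJ)/def2-SVP in 286 pairs; at ωB97M-V/def2-TZVP that member stays lower in 255, gives way in none, and the call is too close in 31; the pairs counted for the class include this pair.

Looking ahead to the next pair of this class, the difference at ωB97M-V/def2-TZVP can be put equal to the one at B3LYP-D3(BJ)/def2-SVP, a rule that is off by 1.3 kcal/mol or less eight times out of ten; the lower member stays the lower in 255 of 286 pairs that can be ranked; single reaction energies are shifted at least twice as much, 1.3 kcal/mol against 0.4 kcal/mol in the median; what is measured is the change of level, not the error of either level.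

Carried over unchanged, this pair's difference would be off by 0.2 kcal/mol, within the 1.3 kcal/mol allowed; at B3LYP-D3(BJ)/def2-SVP as at ωB97M-V/def2-TZVP, the lower reaction energy belongs to the trifluoromethyl member.

How often such an estimate holds was counted on some computed cases of the class; for further cases it may hold less often.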